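`O=C(OCc1ccccc1)N1CCC[C@@H]1C(=O)N([CH2:2])C(=O)CF.[CH:6](=[CH2:8])C(OC)=O`

Notes to self on one radical step. C2 is a methylene radical centre on a nitrogen that carries two acyl groups: a fluoroacetyl group and the carbonyl attached to a five-membered nitrogen ring, whose own nitrogen bears a benzyloxycarbonyl group. On the other partner, C8 is the unsubstituted end of the alkene in the methyl acrylate, and its neighbour C6 bears the ester group. Drawn out: `O=C(OCc1ccccc1)N1CCC[C@@H]1C(=O)N([CH2:2])C(=O)CF.[CH:6](=[CH2:8])C(OC)=O>>O=C(N([CH2:2][CH2:8][CH:6]C(=O)OC)C(=O)[C@@H]1N(CCC1)C(OCc1ccccc1)=O)CF`. In kind, the step is an addition of a carbon radical to an alkene with an acceptor group. One bond forms, C2-C8, and C8-C6 falls to a single bond.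

What would the structures suggest? The forecaster reasoned that the nitrogen lone pair would stabilise the radical only weakly because two acyl groups share it and the fluorine reduces its availability further. It thought a modest polar match with the acrylate should lower the barrier a little. The forecaster reasoned that the large substrate would hold the acrylate by weak contacts. Part of that attraction should be lost at the saddle point and the barrier should be higher for it. The forecaster expected a clearly exothermic step with the new radical at C6 stabilised by the ester, so the transition state should be early and the forming bond long.

Now the transition state. The optimised structure shows C2-C8 at 2.30 Å at the saddle point. On that forming bond, the forecast of 2.29 Å for C2-C8 is 0.01 Å shorter than the calculated value. For the alkene bond, the three pictures show C8-C6 of length 1.32 Å at the path's reactant end, a C8-C6 distance of 1.35 Å in the transition structure and a C8-C6 distance of 1.48 Å in the path's last minimum.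

Next, how high is the step? For the energies, gas-phase electronic energy is meant, measured from the two partners' complex. The source of energies and geometries is a neural network potential named OrbMol v2. The calculation gives a barrier that comes to 3.9 kcal/mol. Overall this step has a reaction energy of -27.9 kcal/mol between the minima at either end. The blind guess of 8.0 kcal/mol for the barrier lies 4.1 kcal/mol over the calculated value. The barrier starts from one conformer and arrangement of the partners, and a lower one may exist. The potential aims to copy ωB97M-V in def2-TZVPD.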